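`O=[C:7]=[N:8]CO.C=[CH:3]C`

Four atoms, C3, C7, N8 and H3, make up the ring at the saddle point of this step: `O=[C:7]=[N:8]CO.C=[CH:3]C>>C=[C:3](C)[C:7](=O)[NH:8]CO`. What has to be known before any barrier can be trusted as a statement about these molecules? Begin with the drawing. C3 carries H3, a methyl group and a double bond to a methylene end. C7 stands between an oxygen and N8, doubly bonded to each, and N8 bears the hydroxymethyl group. Read across the arrow, C7-C3 forms and N8-H3 forms. C3-H3 breaks, and N8-C7 drops to a single bond.

Which structures do the energies belong to? The saddle point and the minima on both sides were optimised at B3LYP-D3(BJ)/def2-SVP, and each further level is a single point on those structures. Two questions stay open: how high is the saddle point, and how far does that number differ from level to level?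

A convention comes first: unless something else is named, an energy here is an electronic energy at B3LYP-D3(BJ)/def2-SVP in the gas phase, and a barrier is counted from the separated molecules. On that footing the calculation gives a 54.2 kcal/mol barrier in electronic energy above the separated molecules at B3LYP-D3(BJ)/def2-SVP in the gas phase.

A sceptic now asks what a second level says. Start with B3LYP/def2-SVP, which keeps the basis set of the geometry's own level. On those geometries it brings a 59.1 kcal/mol barrier in electronic energy above the separated molecules at B3LYP/def2-SVP//B3LYP-D3(BJ)/def2-SVP in the gas phase. How large is the shift? In electronic energy in the gas phase, the change from B3LYP-D3(BJ)/def2-SVP to B3LYP/def2-SVP//B3LYP-D3(BJ)/def2-SVP raises the barrier, counted from the separated molecules, by 4.9 kcal/mol.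

Next comes M06-2X/def2-TZVP, with another functional and another basis set. Here the calculation arrives at a 59.5 kcal/mol barrier in electronic energy above the separated molecules at M06-2X/def2-TZVP//B3LYP-D3(BJ)/def2-SVP in the gas phase. Again the shift needs stating: in electronic energy in the gas phase, the change from B3LYP-D3(BJ)/def2-SVP to M06-2X/def2-TZVP//B3LYP-D3(BJ)/def2-SVP raises the barrier, counted from the separated molecules, by 5.4 kcal/mol.

That leaves ωB97M-V/def2-TZVP, a further functional with that same second basis set. On the same geometries the result is a 58.1 kcal/mol barrier in electronic energy above the separated molecules at ωB97M-V/def2-TZVP//B3LYP-D3(BJ)/def2-SVP in the gas phase. The last shift completes the set: in electronic energy in the gas phase, the change from B3LYP-D3(BJ)/def2-SVP to ωB97M-V/def2-TZVP//B3LYP-D3(BJ)/def2-SVP raises the barrier, counted from the separated molecules, by 3.9 kcal/mol.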